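The bonds to make and break in `O=[c:3]1[o:8][n:4][c:9](-[c:5]2cccnc2)[o:1]1>>O=[C:3]=[O:8].c1cnc[c:5]([N:4]=[C:9]=[O:1])c1` are four: C5-N4 forms, C5-C9 breaks, N4-O8 breaks and C3-O1 breaks. The step drawn here, read from left to right, is a loss of carbon dioxide from a dioxazolone to an isocyanate (the Lossen type).

What is the reactant? It is `O=[c:3]1[o:8][n:4][c:9](-[c:5]2cccnc2)[o:1]1`, one molecule with two rings. The five-membered ring runs C3, O8, N4, C9, O1 and back to C3. It holds two ring oxygens, O1 and O8, and one ring nitrogen, N4. C3 lies between those two oxygens and carries a carbonyl oxygen outside the ring, an atom without a label. N4 is bound to O8 and carries a double bond to C9. C9 is bound to O1 and, outside the ring, to C5.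

What stands on C5? C5 is a carbon of a six-membered pyridine ring, and the pyridine nitrogen lies one carbon away from it. That ring bears no other group. Neither N4 nor C9 bears a hydrogen.

Where does the five-membered ring open? N4-O8 breaks and C3-O1 breaks, so the ring opens at two places and comes apart into two fragments: one holds C3 and O8, the other N4, C9 and O1.

Where does the pyridine ring end up? C5-C9 breaks and C5-N4 forms, so the pyridine ring passes from C9 to N4.

What is new in the products? `O=[C:3]=[O:8]` is carbon dioxide: O8-C3 rises to a double bond, and C3 now bears two double bonds to oxygen. `[O:1]=[C:9]=[N:4][c:5]1cccnc1` is the isocyanate: C9-O1 rises to a double bond, and C9 now stands between two double bonds, to N4 and to O1.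

Barriers from the reactant at its lowest located minimum, in electronic energy, in the gas phase, on geometries optimised at B3LYP-D3(BJ)/def2-SVP. This step's barrier reads 42.2 kcal/mol at B3LYP-D3(BJ)/def2-SVP and 37.9 kcal/mol at B3LYP-D3(BJ)/def2-TZVP, a move by -4.3 kcal/mol. The class's own record, 132 steps computed alike: a median move of -3.9 kcal/mol, eight of ten from -4.5 kcal/mol to -3.1 kcal/mol: this step lies inside that span. The barrier at B3LYP-D3(BJ)/def2-SVP with the class's median added came within 0.8 kcal/mol of the barrier at B3LYP-D3(BJ)/def2-TZVP in eight of ten or more of these steps: allow for as much on a next step of the class. For this step the sum is 38.3 kcal/mol and the barrier at B3LYP-D3(BJ)/def2-TZVP 37.9 kcal/mol: 0.4 kcal/mol apart, within the allowance. This step's barrier is better taken from ωB97M-V/def2-TZVP, which on the same geometries gives 44.9 kcal/mol.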